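On both sides of the step every bond stays in place, and the start and the end share one drawing. Molecule A is `[C:6](=[O:5])(C)[NH:2][c:1]1c2cc(ccc2cc[cH:3]1)S(Nc1c(c(no1)C)C)(=O)=O`. Molecule B is `N(c1c[c:9](c(C)cc1)[NH:11][C:10](=[O:13])[c:12]1[n:7]ccc[cH:14]1)C(c1cc(ccc1)C(F)(F)F)=O`. The step, each time, is a rotation about the bond from carbon to nitrogen of an N-aryl amide. The two axes are alike in their atoms: N2 carries H2 and the ring carbon C1, N11 carries H11 and the ring carbon C9, and each carbonyl carbon carries an oxygen. They differ in the groups attached: C6 bears a methyl group and C1 belongs to a naphthalene, whereas C10 bears a pyridine ring through C12, with N7 bonded to C12, and C9 belongs to a benzene ring with a methyl group on the neighbouring carbon. Only molecule B thus places a ring nitrogen within the reach of its amide hydrogen. A neural network potential named OrbMol v2 yielded both geometries and energies. An answer takes each axis in turn, reading energies first and geometry after. The scale is gas-phase electronic energy, from the first minimum. The calculation returns a saddle point 15.2 kcal/mol above the start for molecule A and 13.4 kcal/mol for the reverse step of molecule A. One starting conformer of each molecule was followed. The step of molecule A ends 1.8 kcal/mol above its start. C1 and H2 of molecule A trade places: C1 is on the side of O5 in the form it leaves, H2 in the form it reaches. At the transition state the dihedral angle O5-C6-N2-H2 of molecule A comes to 74°; it is about 180° in the form it leaves and about 5° in the form it reaches. In the form it leaves the torsion angle O5-C6-N2-C1 of molecule A is about 0°, at the saddle point -61°, in the form it reaches about 180°. At the saddle point C1 and H2 of molecule A straddle the carbonyl plane and lean toward O5. C6-N2 of molecule A moves from 1.38 Å through 1.45 Å in the transition structure to 1.38 Å. C6-O5 of molecule A moves from 1.21 Å through 1.20 Å at the saddle to 1.21 Å. The total of the bond angles around N2 of molecule A goes from 360° in the form it leaves to about 345° in the transition structure and to 360° in the form it reaches. A turn about N2-C1 of molecule A comes with the motion. At the transition state the tilt about N2-C1, counted from flat, of molecule A comes to about 20°; it is about 20° in the form it leaves and about 60° in the form it reaches. The potential mimics ωB97M-V with def2-TZVPD. The second path crosses a saddle point 20.2 kcal/mol above the start for molecule B, alongside 14.2 kcal/mol for the reverse step of molecule B. The end of molecule B lies 6.0 kcal/mol above the start. In the form it leaves C9 of molecule B stands on the side of O13, and in the form it reaches H11 does. The dihedral angle O13-C10-N11-H11 of molecule B moves from about -170° through 75° at the saddle point to about 5°. The torsion angle O13-C10-N11-C9 of molecule B moves from about -5° through -66° in the transition structure to about -160°. At the transition state both groups on N11 of molecule B lean toward O13, one on each face of the carbonyl plane. At the transition state C10-N11 of molecule B comes to 1.43 Å; it is 1.36 Å in the form it leaves and 1.37 Å in the form it reaches. C10-O13 of molecule B moves from 1.22 Å through 1.20 Å at the saddle point to 1.22 Å. The sum of the three bond angles at N11 of molecule B reads about 350° in the transition structure, against 358° in the form it leaves and 359° in the form it reaches. H11···N7 of molecule B is 2.2 Å in the form it leaves, 3.2 Å at the saddle and 3.8 Å in the form it reaches. The group joined through C9-N11 of molecule B turns as well. The group joined through C10-C12 of molecule B turns as well. In the form it leaves the departure from flat about C10-C12 of molecule B is about 0°, at the transition state about 15°, in the form it reaches about 35°. In the form it leaves C10-C12 of molecule B is 1.51 Å, at the saddle point 1.50 Å, in the form it reaches 1.51 Å. A single saddle point was found in each molecule, and more may exist. The comparison sets the methyl group on C6 against the pyridine ring on C10. The barrier of molecule B is 5.0 kcal/mol higher than that of molecule A. Away from the axes, molecule A carries a sulfonamide group with a dimethylisoxazole ring on its naphthalene, and molecule B carries an amide group with a trifluoromethylbenzene ring on its benzene ring. The molecules differ in more than the groups next to the axis.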